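`C[Se@@:9]([CH2:4][C:5](c1ccncc1)=[CH2:2])=[O:6]>>C[Se:9][O:6][CH2:2][C:5](c1ccncc1)=[CH2:4]`

`C[Si](C)(C)[C:5](=[CH2:2])[CH2:4][Se@@:9](C)=[O:6]>>C[Si](C)(C)[C:5]([CH2:2][O:6][Se:9]C)=[CH2:4]`

Read from left to right, both reactions drawn here are of one class: each is a [2,3]-sigmatropic rearrangement of an allylic sulfoxide or selenoxide (the Mislow-Evans type).

The single change between the two structures is the group on C5: a 4-pyridyl ring in the 4-pyridyl member, a trimethylsilyl group in the trimethylsilyl member. Everything else is shared. Each starting material is an allylic selenoxide: Se9 carries a methyl group, the oxygen O6 and the methylene carbon C4; C4 is joined to C5, and C5 is double-bonded to the terminal methylene carbon C2. In both reactions the oxygen O6 attaches to the other end of the allyl unit: C2-O6 forms and C4-Se9 breaks. C5-C4 rises to a double bond, C2-C5 drops to a single bond, and Se9-O6 drops to a single bond. The reacting atoms C2, C5, C4, Se9 and O6 form a ring of five atoms at the transition state. The changed group sits on C5, the middle carbon of the allyl unit. C5 is part of neither C2-O6 nor C4-Se9; it is bonded directly to C2 and to C4, one atom from each carbon where a bond forms or breaks. The products are isomers of their starting materials: in each, O6 bridges C2 and Se9, the methyl group stays on Se9, and the new double bond runs from C5 to C4 with the group still on C5.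

The geometries come from the gas phase for both media; two barriers that lie 1.0 kcal/mol or less apart count as too close to call; the kind of energy and the level stay the same throughout: electronic energy, at B3LYP-D3(BJ)/def2-SVP; for either member a barrier is the height above the reactant at its lowest located minimum.

In the gas phase the calculation gives 10.0 kcal/mol for the 4-pyridyl member and 13.0 kcal/mol for the trimethylsilyl member: the two lie 3.0 kcal/mol apart, and the 4-pyridyl member has the lower barrier.

The 4-pyridyl member comes to a barrier of 11.0 kcal/mol in a conductor-like polarizable continuum model of toluene, the trimethylsilyl member to one of 13.8 kcal/mol, a gap of 2.8 kcal/mol with the 4-pyridyl member as the lower.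

With the change of medium the 4-pyridyl member's barrier moves by +1.0 kcal/mol and the trimethylsilyl member's by +0.8 kcal/mol; with its sign, as the trimethylsilyl member's barrier less the 4-pyridyl member's, the gap reads +3.0 kcal/mol and then +2.8 kcal/mol: a move of 0.2 kcal/mol.

With 156 pairs of 125 reactions of this class counted, the median size of a barrier's move is 1.5 kcal/mol, that of a gap's move 0.2 kcal/mol; 0.6 kcal/mol or less holds for eight of ten gaps; where the gap is called in the gas phase, in 86 pairs, the order holds in the conductor-like model of toluene in 77, turns in none and is too close to call in 9; this pair is among those counted.

As for a further pair of this class, take the gap in the gas phase as the estimate of the gap in the conductor-like model of toluene, usually to within 0.6 kcal/mol; a barrier by itself moves by 1.5 kcal/mol in the median, at least twice as far as a gap (0.2 kcal/mol); none of these numbers says how accurate the continuum model is.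

Worked on this pair: a move of 0.2 kcal/mol, within the 0.6 kcal/mol that eight of ten keep; and the order stands: the lower barrier is the 4-pyridyl member's in the gas phase and in the conductor-like model of toluene.

How often such an estimate holds was counted on some computed cases of the class; for further cases it may hold less often.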